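In the reactant `[CH2:9]=[CH:7][C@H:6]([O:2][C:5](=[NH:4])C(Cl)(Cl)Cl)c1ccccc1`, C5 carries a trichloromethyl group and a double bond to N4, and O2 links C5 to C6. C6 is a benzylic carbon: it bears the phenyl group and the vinyl unit C7-C9, whose terminal methylene is C9. The product is `[O:2]=[C:5]([NH:4][CH2:9]/[CH:7]=[CH:6]\c1ccccc1)C(Cl)(Cl)Cl`. Reading the two structures side by side, N4-C9 forms and O2-C6 breaks. C5-O2 rises to a double bond and N4-C5 drops to a single bond, so the imidate group becomes an amide group. C6-C7 rises to a double bond and C7-C9 drops to a single bond, so the phenyl group ends up on an alkene carbon, cis to the C9 methylene. At the transition state the reacting atoms O2, C5, N4, C9, C7 and C6 form a ring of six atoms, a chair.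

From the structures one would expect a large driving force. The forecaster reasoned that a carbon-oxygen double bond beside a nitrogen lone pair should be much more stable than a carbon-nitrogen double bond beside an ether oxygen. It expected further stabilization from conjugation of the new alkene with the phenyl ring. It expected the cis geometry to temper the energy released somewhat. For the barrier, the forecaster pictured a polar pericyclic shift. It reasoned that the trichloromethyl group would weaken the O2-C6 bond through the imidate. It also reasoned that C6 would stabilize partial positive charge as that bond lengthens, and that this would lower the barrier. It expected the phenyl group on the chair path to push the barrier upward somewhat.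

For what follows, energies are given in electronic energy at ωB97M-V/def2-TZVP//B3LYP-D3(BJ)/def2-SVP in the gas phase, unless something else is named, and a barrier is counted from the reactant at its lowest located minimum. Between the two sides the calculation finds a reaction energy in electronic energy between the separate, relaxed molecules of the two sides at ωB97M-V/def2-TZVP//B3LYP-D3(BJ)/def2-SVP in the gas phase that comes to -18.6 kcal/mol. The blind forecast of -19.0 kcal/mol for the reaction energy in electronic energy between the separate, relaxed molecules of the two sides at ωB97M-V/def2-TZVP//B3LYP-D3(BJ)/def2-SVP in the gas phase was 0.4 kcal/mol too low, which counts as a hit. The saddle point itself stands at a barrier in electronic energy above the reactant at its lowest located minimum at ωB97M-V/def2-TZVP//B3LYP-D3(BJ)/def2-SVP in the gas phase that comes to 35.8 kcal/mol. As to the climb, the blind forecast of 27.0 kcal/mol for the barrier in electronic energy above the reactant at its lowest located minimum at ωB97M-V/def2-TZVP//B3LYP-D3(BJ)/def2-SVP in the gas phase was 8.8 kcal/mol too low.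

The first correction to the bare electronic energy is the zero-point term, and with it the calculation arrives at a barrier in electronic energy with zero-point energy above the reactant at its lowest located minimum at ωB97M-V/def2-TZVP//B3LYP-D3(BJ)/def2-SVP in the gas phase that comes to 34.7 kcal/mol. Enthalpy comes next, with a barrier in enthalpy above the reactant at its lowest located minimum at ωB97M-V/def2-TZVP//B3LYP-D3(BJ)/def2-SVP in the gas phase that comes to 34.3 kcal/mol. For the harmonic free energy, going from electronic energy to free energy (harmonic, 1 atm) at B3LYP-D3(BJ)/def2-SVP in the gas phase raises the barrier, counted from the reactant at its lowest located minimum, by 1.1 kcal/mol, and the result is a barrier in free energy (harmonic, 1 atm) above the reactant at its lowest located minimum at ωB97M-V/def2-TZVP//B3LYP-D3(BJ)/def2-SVP in the gas phase that comes to 36.9 kcal/mol. The treatment of low modes after Grimme gives each vibration an entropy between that of a harmonic oscillator and that of a free rotor, closer to the rotor the softer the vibration, while zero-point energy and enthalpy stay harmonic. With this treatment the calculation holds a barrier in free energy (low modes after Grimme, 1 atm) above the reactant at its lowest located minimum at ωB97M-V/def2-TZVP//B3LYP-D3(BJ)/def2-SVP in the gas phase that comes to 35.8 kcal/mol. The standard state comes last, and its change leaves a barrier in free energy (harmonic, 1 M) above the reactant at its lowest located minimum at ωB97M-V/def2-TZVP//B3LYP-D3(BJ)/def2-SVP in the gas phase that comes to 36.9 kcal/mol beside a barrier in free energy (low modes after Grimme, 1 M) above the reactant at its lowest located minimum at ωB97M-V/def2-TZVP//B3LYP-D3(BJ)/def2-SVP in the gas phase that comes to 35.8 kcal/mol.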